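The forecaster thought of a reactive dipole on seeing the two structures. I write the drawing out: `O=C[C:9]#[N+:3][S-:6].C=CC(=O)[CH:8]=[CH2:1]>>C=CC(=O)[C@@H:8]1[C:9](C=O)=[N:3][S:6][CH2:1]1`.

As drawn, from left to right, this step is a 1,3-dipolar cycloaddition of a nitrile sulfide to an alkene.

Partner A is `O=C[C:9]#[N+:3][S-:6]`, which bears N3, S6 and C9, and partner B is `C=CC(=O)[CH:8]=[CH2:1]`, which bears C1 and C8.

I read the drawing slowly. N3 sits between C9 and S6. C9 carries the formyl group. C8 and C1 are the two carbons of one vinyl group, and the other vinyl group stays as drawn. C9-C8 forms. S6-C1 forms. C9-N3 is drawn triple on the left and double on the right. C8-C1 is drawn double on the left and single on the right. The product holds a five-membered ring, and C8 becomes a stereocentre. That settles the bookkeeping.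

Now the forecast, one item at a time. The forecaster reasoned that this ring closure would be strongly downhill. It concluded that the transition state should come early. It reasoned that the barrier would be mainly the cost of bringing two molecules together. It also expected a small electronic penalty from pairing an electron-poor dipole with an electron-poor alkene. C9-C8 should sit near the usual distance for a forming cycloaddition bond. S6-C1 should sit somewhat longer, since a sulfur-carbon bond should be long by nature.

I note all that down and open the calculation. Geometry comes before energy.

Take the carbon-carbon contact. My yardstick is a C9-C8 distance of 1.53 Å at the product end of the path. Against that stands a C9-C8 distance of 2.32 Å at the transition state. The forecast of 2.25 Å for C9-C8 is 0.07 Å shorter than the calculated value and counts as a hit.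

Now the sulfur end. The yardstick here is an S6-C1 distance of 1.86 Å at the product end of the path. Against it stands an S6-C1 distance of 2.76 Å at the transition state. The forecast of 2.45 Å for S6-C1 is 0.31 Å shorter than the calculated value.

Distances alone leave me short of a measure of bonding, so I move to electrons. The charges are IAO charges and the bond orders are of Wiberg's kind, in the IAO basis, at B3LYP-D3(BJ)/def2-SVP. The bond order of C9-C8 at the transition state, 0.22, and that of S6-C1, 0.25, are about the same. Now the old multiple bonds. The calculation has C9-N3 with a bond order of 2.11 at the transition state and C8-C1 with a bond order of 1.64.

How far have the new bonds come? C9-C8 has covered 22% of the way to its product bond order, and S6-C1 has covered 24% of the way to its product bond order. S6-C1 and C9-C8 are about equally far along at the transition state. The two forming bonds have made 23% of their change in bond order on average at the transition state. The blind forecast that the transition state would be early holds: this is an early transition state. I count the stages of the path too. The path has a single stage.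

Which way does charge move? Partner A has given up 0.03 e of charge at the transition state, and partner B has taken up 0.03 e of charge at the transition state. Which pair of frontier orbitals stands closer? The gap from the HOMO of partner A to the LUMO of partner B at B3LYP-D3(BJ)/def2-SVP, 4.5 eV, is larger than the gap from the HOMO of partner B to the LUMO of partner A at B3LYP-D3(BJ)/def2-SVP, 3.9 eV.

That leaves the heights. Unless something else is named, an energy here is a free energy (harmonic, 1 M) at ωB97M-V/def2-TZVP on geometries from B3LYP-D3(BJ)/def2-SVP in the gas phase, and a barrier is counted from the separated molecules. For the whole step I have a reaction energy in free energy (harmonic, 1 M) between the separate, relaxed molecules of the two sides at ωB97M-V/def2-TZVP//B3LYP-D3(BJ)/def2-SVP in the gas phase that comes to -43.5 kcal/mol. For the climb I have a barrier of 13.4 kcal/mol in free energy (harmonic, 1 M) above the separated molecules at ωB97M-V/def2-TZVP//B3LYP-D3(BJ)/def2-SVP in the gas phase. The blind forecast of 21.0 kcal/mol for the barrier in free energy (harmonic, 1 M) above the separated molecules at ωB97M-V/def2-TZVP//B3LYP-D3(BJ)/def2-SVP in the gas phase lies 7.6 kcal/mol over the calculated value.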